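In `CC(=O)[C:6]#[N+:9][O-:1].CN(C)/[CH:4]=[CH:8]/C#N>>CC(=O)[C:6]1=[N:9][O:1][C@H:8](C#N)[C@H:4]1N(C)C` two new bonds have to be made: C6-C4 forms and O1-C8 forms. None has to be broken outright. C6 and N9 stay joined, C4 and C8 stay joined, and N9 and O1 stay joined, while C6-N9 drops to a double bond and C4-C8 drops to a single bond. The nitrile oxide `CC(=O)[C:6]#[N+:9][O-:1]` carries an acetyl group on C6. Its C6 is triply bonded to N9, N9 bears the formal positive charge, and O1, attached to N9, bears the formal negative charge. The alkene `CN(C)/[CH:4]=[CH:8]/C#N` has a dimethylamino group on C4 and a cyano group on C8, drawn trans to each other across the C4-C8 double bond, and each of these two carbons also carries one hydrogen. Reading forward from these structures, the two ends of the three-atom chain C6, N9, O1 are the atoms that reach the alkene: C6 meets C4, the carbon with the dimethylamino group, and O1 meets C8, the carbon with the cyano group. The opposite pairing of the alkene carbons is a different step, and this discussion leaves it aside. The product `CC(=O)[C:6]1=[N:9][O:1][C@H:8](C#N)[C@H:4]1N(C)C` holds a five-membered ring made of C6, N9, O1, C8 and C4. In that ring C6 is doubly bonded to N9, O1 is singly bonded to N9 and to C8, and the formal charges of the starting chain are gone. Both C4 and C8 are drawn as stereocentres, each with its hydrogen. At the saddle point the reacting atoms form a ring of five atoms.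

No structure was relaxed in a solvent: each number there rests on single points at the gas-phase geometries and is set against the gas phase; energies are electronic, at B3LYP-D3(BJ)/def2-SVP, the barrier counted from the complex of the two partners; 0.5 kcal/mol or less counts as about the same. The calculation finds for this step a barrier of 23.9 kcal/mol in the gas phase. C6 keeps its acetyl group through this step, and C8 keeps its cyano group. The conductor-like model lowers the barrier by 1.2 kcal/mol in acetonitrile and lowers it by 0.6 kcal/mol in toluene. C4 keeps its dimethylamino group through the same step. SMD lowers the barrier by 0.8 kcal/mol in acetonitrile and raises it by 0.3 kcal/mol in toluene: the second counts as about the same as in the gas phase. For toluene SMD leaves the barrier 0.9 kcal/mol above the conductor-like model's, the larger of the two gaps between the models. Charges are IAO charges. The labelled atoms are C6, N9 and O1 of the nitrile oxide and C4 and C8 of the alkene; at them C6-C4 forms, O1-C8 forms, C6-N9 drops to a double bond, C4-C8 drops to a single bond, and N9-O1 is drawn as a single bond on both sides. At the transition state the labelled atoms bear 0.35 e less charge, signs aside, than at the reactant end of the path. Of every 100 steps computed alike whose labelled atoms bear over 0.10 e less charge, signs aside, at the transition state, acetonitrile in the conductor-like model lowers the barrier in 31, leaves it about the same in 36 and raises it in 33: this step is one of the 31 with the lower barrier; in SMD acetonitrile lowers this step's barrier.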